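On the left of `C[C:7](=[S:4])[O:2][c:3]1ccccc1F>>C[C:7]([S:4][c:3]1ccccc1F)=[O:2]`, C7 carries a methyl group, a double bond to sulfur S4 and a single bond to oxygen O2, and O2 leads on to C3, a carbon of a benzene ring. One ring carbon next to C3 bears a fluorine atom, and the other bears hydrogen. As drawn, from left to right, this step is a 1,3 shift of an aryl group from oxygen to sulfur in O-aryl thiono compounds. The reactant is a thiono ester of acetic acid, with a fluorophenyl group on its single-bonded oxygen. C3 is the ring carbon that changes partners: C3-O2 breaks and C3-S4 forms. In the same step, O2-C7 rises to a double bond and C7-S4 drops to a single bond. The product is a thioester: C7 now bears a carbonyl oxygen, and S4 now links C7 to the ring through C3. Barriers from the reactant at its lowest located minimum, in electronic energy, in the gas phase, on geometries optimised at B3LYP-D3(BJ)/def2-SVP. This step's barrier reads 41.7 kcal/mol at B3LYP-D3(BJ)/def2-SVP and 39.8 kcal/mol at B3LYP-D3(BJ)/def2-TZVP, a move by -1.9 kcal/mol. Of its class 253 steps are computed alike: for them that move has a median of -2.3 kcal/mol, and eight of ten lie between -2.5 kcal/mol and -1.9 kcal/mol: this step lies at the upper edge of that span. The B3LYP-D3(BJ)/def2-TZVP barrier of a next step computed alike is estimated from its B3LYP-D3(BJ)/def2-SVP barrier by adding the class's median, and 0.4 kcal/mol is the allowance: no fewer than eight of ten counted steps lay within the allowance. If nothing is added, this step's barrier at B3LYP-D3(BJ)/def2-SVP is 1.9 kcal/mol off the one at B3LYP-D3(BJ)/def2-TZVP; the sum comes to 39.4 kcal/mol with the median, 0.4 kcal/mol away: within the allowance. None of the 253 steps counted is this step.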